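`Fc1c(F)c(F)c(C[C:7]#[CH:2])c(F)c1F.C[B:4](Cl)[Cl:9]`

Two bonds to make, C7-B4 and C2-Cl9, and one to break, B4-Cl9, in this reaction: `Fc1c(F)c(F)c(C[C:7]#[CH:2])c(F)c1F.C[B:4](Cl)[Cl:9]>>C[B:4](Cl)/[C:7](Cc1c(F)c(F)c(F)c(F)c1F)=[CH:2]\[Cl:9]`. I read the left side. C7 and C2 are the two alkyne carbons. C2 is the terminal one and carries a hydrogen. C7 carries a methylene group, and that group leads to a benzene ring with five fluorines. B4 carries a methyl group and two chlorines. I read the right side. B4 now sits on C7 and keeps its methyl group and one chlorine. Cl9 now sits on C2. C7-C2 is drawn triple on the left and double on the right.

The step drawn here, read from left to right, is a haloboration of an alkyne, boron and the halogen adding to one side over four centres.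

I take my structures from B3LYP-D3(BJ)/def2-SVP: the saddle point and the minima on both sides were optimised there, and every other level I use is a single point on those geometries. Two things are open. How high is the barrier? How far does that number differ from level to level?

I fix my convention now: the level is B3LYP-D3(BJ)/def2-SVP in the gas phase, the energies are given in electronic energy and a barrier is counted from the separated molecules, unless something else is named. I begin with the geometry's own level, where the calculation finds a 13.5 kcal/mol barrier at B3LYP-D3(BJ)/def2-SVP in the gas phase, in electronic energy, above the separated molecules. I swap the basis set next, and the calculation returns an 18.7 kcal/mol barrier at B3LYP-D3(BJ)/def2-TZVP//B3LYP-D3(BJ)/def2-SVP in the gas phase, in electronic energy, above the separated molecules. A different functional on that basis set brings a 15.5 kcal/mol barrier at PBE0-D3(BJ)/def2-TZVP//B3LYP-D3(BJ)/def2-SVP in the gas phase, in electronic energy, above the separated molecules. Another one on that basis set comes to a 21.0 kcal/mol barrier at ωB97X-D/def2-TZVP//B3LYP-D3(BJ)/def2-SVP in the gas phase, in electronic energy, above the separated molecules. One more yields an 18.5 kcal/mol barrier at ωB97M-V/def2-TZVP//B3LYP-D3(BJ)/def2-SVP in the gas phase, in electronic energy, above the separated molecules. The final level changes both functional and basis set, and there I find a 17.0 kcal/mol barrier at M06-2X/6-31G(d)//B3LYP-D3(BJ)/def2-SVP in the gas phase, in electronic energy, above the separated molecules.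

Now the two sides of the reaction, with the saddle point set aside. What does the step release at each level? I start from a reaction energy of -19.1 kcal/mol at B3LYP-D3(BJ)/def2-SVP in the gas phase, in electronic energy, between the separate, relaxed molecules of the two sides. With the basis set swapped, I have a reaction energy of -15.1 kcal/mol at B3LYP-D3(BJ)/def2-TZVP//B3LYP-D3(BJ)/def2-SVP in the gas phase, in electronic energy, between the separate, relaxed molecules of the two sides. The next level brings a reaction energy of -18.9 kcal/mol at PBE0-D3(BJ)/def2-TZVP//B3LYP-D3(BJ)/def2-SVP in the gas phase, in electronic energy, between the separate, relaxed molecules of the two sides. After it comes a reaction energy of -15.5 kcal/mol at ωB97X-D/def2-TZVP//B3LYP-D3(BJ)/def2-SVP in the gas phase, in electronic energy, between the separate, relaxed molecules of the two sides. Then I note a reaction energy of -14.9 kcal/mol at ωB97M-V/def2-TZVP//B3LYP-D3(BJ)/def2-SVP in the gas phase, in electronic energy, between the separate, relaxed molecules of the two sides. The final level gives a reaction energy of -17.5 kcal/mol at M06-2X/6-31G(d)//B3LYP-D3(BJ)/def2-SVP in the gas phase, in electronic energy, between the separate, relaxed molecules of the two sides.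

Back to the barrier. I want each gap to the geometry's own level, and I keep the same order of levels. For the swapped basis set, set against B3LYP-D3(BJ)/def2-SVP, B3LYP-D3(BJ)/def2-TZVP//B3LYP-D3(BJ)/def2-SVP raises the barrier, counted from the separated molecules, by 5.2 kcal/mol; both barriers are in electronic energy in the gas phase. On to the next level: set against B3LYP-D3(BJ)/def2-SVP, PBE0-D3(BJ)/def2-TZVP//B3LYP-D3(BJ)/def2-SVP raises the barrier, counted from the separated molecules, by 2.0 kcal/mol; both barriers are in electronic energy in the gas phase. Then, set against B3LYP-D3(BJ)/def2-SVP, ωB97X-D/def2-TZVP//B3LYP-D3(BJ)/def2-SVP raises the barrier, counted from the separated molecules, by 7.5 kcal/mol; both barriers are in electronic energy in the gas phase. After that, set against B3LYP-D3(BJ)/def2-SVP, ωB97M-V/def2-TZVP//B3LYP-D3(BJ)/def2-SVP raises the barrier, counted from the separated molecules, by 5.0 kcal/mol; both barriers are in electronic energy in the gas phase. And for the final level on my list, set against B3LYP-D3(BJ)/def2-SVP, M06-2X/6-31G(d)//B3LYP-D3(BJ)/def2-SVP raises the barrier, counted from the separated molecules, by 3.5 kcal/mol; both barriers are in electronic energy in the gas phase.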